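On the board we have two molecules side by side, and the whole step is `C=[CH:1]CC1C=C1.N=[C:5]=[NH:6]>>[H]/N=[C:5](/[NH2:6])[C:1](=C)CC1C=C1`. To name them, partner A is `C=[CH:1]CC1C=C1`, which bears C1 and H1, and partner B is `N=[C:5]=[NH:6]`, which bears C5 and N6. Partner A is a cyclopropene ring joined through a methylene group to a terminal vinyl group; partner B is a carbon atom doubly bonded to two imine nitrogens. As drawn, C5-C1 forms, N6-H1 forms and C1-H1 breaks, and the reacting atoms make a ring of four at the transition state. In the calculation, at the reactant end of the path the two partners lie side by side in one complex.

Reactant end of the path, transition state, product end: in that order, the named atoms' IAO charges, at B3LYP-D3(BJ)/def2-SVP, in e: C1 -0.10, -0.13, -0.01; H1 0.13, 0.27, 0.26; N6 -0.47, -0.57, -0.49; C5 0.34, 0.29, 0.26.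

H1 is the hydrogen on the inner vinyl carbon of partner A, the carbon that also carries the methylene group, and on the way to the transition state H1 has become more positive by 0.14 e: the largest such shift among the named atoms. Taken together, the named atoms bear more charge, whatever its sign, at the transition state than at either end of the path. Looking at the vinyl-bearing molecule with its cyclopropene ring as one unit, we see that partner A as a whole bears a net charge of +0.31 e at the transition state: it has given up that much negative charge to the other partner.

Once more in the order reactant end of the path, transition state, product end, the bonds that change have these Wiberg orders (IAO basis, at B3LYP-D3(BJ)/def2-SVP): C5-C1 0.00, 0.70, 1.00; N6-H1 0.00, 0.23, 0.91; C1-H1 0.94, 0.50, 0.00; C5-N6 1.95, 1.47, 1.16.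

C5 is the central carbon of partner B, flanked by its two nitrogens, and C1 is the vinyl carbon it meets; N6 is the nitrogen that receives H1. For these bonds the computed orders say that among the bonds that form or break the one furthest along at the transition state is C5-C1, which forms, at 70% of its change in bond order; the one least far along is N6-H1, which forms, at 25%. Reactant end of the path, transition state, product end: in that order, the sum of the Wiberg orders of the changing bonds that end at one atom: H1 (N6-H1 and C1-H1): 0.94, 0.73, 0.91, the transition state's the lowest of the three.

For this four-membered ring of reacting atoms, with the cyclopropene ring and the terminal methylene of the vinyl group left as drawn, we end up with a 62.2 kcal/mol barrier in electronic energy above the separated molecules at ωB97M-V/def2-TZVP//B3LYP-D3(BJ)/def2-SVP in the gas phase.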